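`[H]/[N:1]=[C:2](/C)[C:5](N)=[C:8](C)C`

Which groups sit on the reacting atoms? In both reactants N1 is double-bonded to C2, C2 is joined to C5, and C5 is double-bonded to C8. C5 carries an amino group and C8 carries two methyl groups in both members. The one change stands on C2, with a methyl group in `[H]/[N:1]=[C:2](/C)[C:5](N)=[C:8](C)C` and an amino group in `[H]/[N:1]=[C:2](/N)[C:5](N)=[C:8](C)C`. What must happen to the bonds is the same for both: C2-C8 forms, C5-N1 forms, C5-C8 drops to a single bond and C2-N1 drops to a single bond. The changed group therefore stands on an atom that gains a bond. At the transition state the reacting atoms form a ring of four atoms in both members.

What would an amino group do at that position? The forecaster reasoned that it would push electron density into C2 and N1. The forecaster argued that C2 would then be a poorer partner for the electron-rich C8. It reasoned that the amino reactant would also have a stabilisation to give up, and that a methyl group would have nothing comparable. The forecaster expected the methyl member to have the lower barrier by a definite gap.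

What follows is electronic energy at ωB97M-V/def2-TZVP on geometries from B3LYP-D3(BJ)/def2-SVP in the gas phase wherever nothing else is named, with each barrier counted from the minimum at the reactant end of the path. On the order of the two members, the blind forecast that the methyl member would have the lower barrier holds: the barrier in electronic energy above the minimum at the reactant end of the path at ωB97M-V/def2-TZVP//B3LYP-D3(BJ)/def2-SVP in the gas phase for the amino member, 86.1 kcal/mol, is higher than that for the methyl member, 78.0 kcal/mol. The blind forecast of 4.0 kcal/mol for the gap by which the methyl member would lie below the other, both barriers taken in electronic energy above the minimum at the reactant end of the path at ωB97M-V/def2-TZVP//B3LYP-D3(BJ)/def2-SVP in the gas phase, came out 4.1 kcal/mol too small. Read from one member to the other in the calculation, the barrier in electronic energy above the minimum at the reactant end of the path at ωB97M-V/def2-TZVP//B3LYP-D3(BJ)/def2-SVP in the gas phase of the amino member lies 8.1 kcal/mol above that of the methyl member.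

What has to be known next is how the bonds stand at each transition state. Charges are IAO charges and bond orders are Wiberg bond orders in the IAO basis, at B3LYP-D3(BJ)/def2-SVP. The changed group sits on C2, and C2-C8 is the forming bond at that atom. How does it stand against the other forming bond, C5-N1? At the transition state of the methyl member, C5-N1 is less advanced than C2-C8, and at the transition state of the amino member, C2-C8 is further along than C5-N1. How evenly do the two bonds change? The synchronicity at the transition state of the amino member, 0.66, is smaller than that at the transition state of the methyl member, 0.78. Where on the path does the saddle point stand? The transition state is central in both members. What about the progress of the forming bonds taken on average, and the atoms C8 and C5? The two members are about the same in the mean share of their change in bond order that the two forming bonds have made, the charge on C8 and the charge on C5, all at the transition state.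

Where does each step end? In the calculation, the reaction energy in electronic energy between the minima at the two ends of the path at ωB97M-V/def2-TZVP//B3LYP-D3(BJ)/def2-SVP in the gas phase for the methyl member, 41.2 kcal/mol, is lower than that for the amino member, 55.1 kcal/mol.

Then the atom that carries the change: what charge does C2 hold? The charge on C2 at the transition state of the amino member, 0.22 e, is more positive than that at the transition state of the methyl member, 0.13 e. And N1, the other atom of C2-N1? The charge on N1 at the transition state of the methyl member, -0.59 e, is more positive than that at the transition state of the amino member, -0.63 e. Does the charge on N1 go along with the barrier in this pair?

In this pair the lower barrier in electronic energy above the minimum at the reactant end of the path at ωB97M-V/def2-TZVP//B3LYP-D3(BJ)/def2-SVP in the gas phase goes with the less negative charge on N1 at the transition state.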